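Two bonds have to be made in `FC(F)(F)c1ccc([C:3]([CH:7]=[C:5]=[O:8])=[O:6])cc1.C[C:9]#[CH:10]>>C[c:9]1[o:6][c:3](-c2ccc(C(F)(F)F)cc2)[cH:7][c:5](=[O:8])[cH:10]1`: O6-C9 and C5-C10. As drawn, from left to right, this step is a [4+2] cycloaddition of an alpha-oxoketene with an alkyne to a 4H-pyran-4-one. The left side holds two molecules. In `[O:8]=[C:5]=[CH:7][C:3](=[O:6])c1ccc(C(F)(F)F)cc1` a chain of five atoms runs O6, C3, C7, C5, O8: C3 is a ketone carbon with O6 as its oxygen, C7 carries one hydrogen and is double-bonded to C5, and C5 is the ketene carbon, double-bonded to O8. The third bond at C3 goes to a phenyl ring with the trifluoromethyl group para to C3. The second molecule, `[CH:10]#[C:9]C`, is propyne: C9 carries the methyl group, C10 carries one hydrogen, and a triple bond joins the two. The right side is one molecule, `C[c:9]1[cH:10][c:5](=[O:8])[cH:7][c:3](-c2ccc(C(F)(F)F)cc2)[o:6]1`, with a ring of six atoms in the order O6, C3, C7, C5, C10, C9. The new bond O6-C9 joins the ketone oxygen to the methyl-bearing alkyne carbon, and the new bond C5-C10 joins the ketene carbon to the hydrogen-bearing alkyne carbon. What is gone is bond order between atoms that stay joined. O6-C3 drops to a single bond, and O6 becomes the ring oxygen, with its two bonds to C3 and C9. C7-C5 drops to a single bond, and C3-C7 rises to a double bond. C9-C10, a triple bond in propyne, is a double bond in the ring. C5 stands opposite O6 in the ring, with O8 outside it. All energies are electronic energies in the gas phase; the geometries come from B3LYP-D3(BJ)/def2-SVP and stay the same at both levels; reaction energies are differences between the separate, relaxed molecules of the two sides. From B3LYP-D3(BJ)/def2-SVP to ωB97M-V/def2-TZVP this step's reaction energy goes from -63.8 kcal/mol to -57.6 kcal/mol: the reaction energy shifts by +6.2 kcal/mol. Within the class, over 277 counted steps, the shift has its median at +6.0 kcal/mol; +4.5 kcal/mol to +7.2 kcal/mol holds eight of ten; among those counted, this step lies inside that span. For a further step of this class, the estimate of the reaction energy at ωB97M-V/def2-TZVP is the value at B3LYP-D3(BJ)/def2-SVP plus 6.0 kcal/mol, with a margin of 1.5 kcal/mol (how far that span reaches from its median); the margin tells how well the one level can stand in for the other in this class, not how accurate either is. Worked on this step, -63.8 kcal/mol plus 6.0 kcal/mol makes -57.8 kcal/mol, against -57.6 kcal/mol at ωB97M-V/def2-TZVP, a gap of 0.2 kcal/mol, inside the margin.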